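To the forecaster, the open hydroxyketone `[CH3:1][CH2:9][CH:8](O)C[C:7](C)=[O:3]` looked like a substrate for a fragmentation through a ring of six reacting atoms, with the ketone oxygen as the acceptor of a hydrogen. The drawn structures fix the bookkeeping. H1 leaves the terminal carbon C1, so that C1-H1 breaks, and it goes to the carbonyl oxygen, where O3-H1 forms. The carbonyl carbon attaches itself to the carbinol carbon, so that C8-C7 forms and closes a three-membered ring. C8-C9 breaks, and C9 and C1 depart as `C=C`, leaving the ring diol `CC1(O)CC1O`.

The forecaster reasoned that the hydrogen to be moved sits on an ordinary alkyl carbon and that its bond to carbon would be costly to break. It reasoned further that the small ring would have to be paid for at the transition state while the bond to the departing two-carbon fragment would be only partly broken. The forecaster judged the alignment needed to close such a ring and expel an alkene in one event to be poor. The products were expected to lie above the reactant in energy, and from this the forecaster inferred a late transition state. In such a structure C8-C9 should be much stretched, and O3-H1 should be short and close to its final length. From these costs the forecaster expected a barrier above what pericyclic reactions commonly show.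

The calculation locates one saddle point between the two ends, and the path runs in one stage. The geometry comes first. The reactant starts from a C8-C9 distance of 1.54 Å at the reactant end of the path and a C1-H1 distance of 1.10 Å. At the saddle point the calculation gives 1.86 Å for C8-C7 and 1.31 Å for O3-H1 and 2.46 Å for C8-C9 and 1.31 Å for C1-H1 at the transition state. The product ends at a C8-C7 distance of 1.51 Å at the product end of the path and an O3-H1 distance of 0.97 Å. At the saddle point O3-H1 is thus further from its final length than the forecaster's reasoning suggested. The motion across the saddle point is characterised by a single imaginary frequency of 1195i cm-1. Within that mode, O3-H1 makes up 51% of the stretching of the four forming and breaking bonds in the imaginary mode, and C1-H1 makes up 47% of the stretching of the four forming and breaking bonds in the imaginary mode.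

How far has each bond come? For the quantities that answer this, charges are IAO charges and bond orders are Wiberg bond orders in the IAO basis, at B3LYP-D3(BJ)/def2-SVP. According to the calculation, C8-C9 stands at 72% of its change in bond order at the transition state, and C8-C7 stands at 55% of its change in bond order. For the two bonds to the hydrogen, C1-H1 stands at 49% of its change in bond order, and O3-H1 stands at 44% of its change in bond order. Over the whole set, on average the four forming and breaking bonds stand at 55% of their change in bond order, and the calculation gives a synchronicity of 0.90 at the transition state. The charges describe the migrating hydrogen and its acceptor: the calculation gives 0.11 e on H1 at the reactant end of the path and 0.23 e on H1 at the transition state. On the oxygen it gives -0.40 e on O3 at the reactant end of the path and -0.49 e on O3 at the transition state.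

The energies come next, and energies are given in electronic energy at ωB97M-V/def2-TZVP//B3LYP-D3(BJ)/def2-SVP in the gas phase, unless something else is named, and a barrier is counted from the minimum at the reactant end of the path. The calculation gives a reaction energy of 47.2 kcal/mol in electronic energy between the minima at the two ends of the path at ωB97M-V/def2-TZVP//B3LYP-D3(BJ)/def2-SVP in the gas phase. For the climb to the saddle point it gives a 95.1 kcal/mol barrier in electronic energy above the minimum at the reactant end of the path at ωB97M-V/def2-TZVP//B3LYP-D3(BJ)/def2-SVP in the gas phase.

The verdicts can now be taken item by item. On the height of the climb: the blind forecast of 72.0 kcal/mol for the barrier in electronic energy above the minimum at the reactant end of the path at ωB97M-V/def2-TZVP//B3LYP-D3(BJ)/def2-SVP in the gas phase came out 23.1 kcal/mol too low. On the position of the saddle point along the path: the blind forecast that the transition state would be late does not hold: this is a central transition state. On the bond from the hydrogen to the oxygen: the blind forecast of 1.25 Å for O3-H1 at the transition state came out 0.06 Å too short, which counts as a hit. On the bond to the departing fragment: the forecast of 2.15 Å for C8-C9 came out 0.31 Å too short.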